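The bonds to make, on the drawing `C1CC1[N+:3](=[CH2:1])[O-:8].C[N:2]=[CH2:6]>>C[N:2]1[CH2:1][N:3](C2CC2)[O:8][CH2:6]1`, are C1-N2 and O8-C6. The step drawn here, read from left to right, is a 1,3-dipolar cycloaddition of a nitrone to an imine. On the left stands the nitrone `[CH2:1]=[N+:3]([O-:8])C1CC1`: N3 carries a positive charge, a double bond to the methylene carbon C1, a single bond to the negatively charged O8, and a cyclopropyl ring. Its partner, the imine `[CH2:6]=[N:2]C`, has a methyl group on N2 and a double bond from N2 to the methylene carbon C6. On the right stands the uncharged `C[N:2]1[CH2:6][O:8][N:3](C2CC2)[CH2:1]1`, a five-membered ring with no double bond in it. C1 now stands between N2 and N3, and C6 between N2 and O8. C1-N3 drops to a single bond, and N2-C6 drops to a single bond; neither pair of atoms comes apart. Reaction energies are differences between the separate, relaxed molecules of the two sides; the comparison is of electronic energies in the gas phase; only the level of the energy changes: the geometries are those of B3LYP-D3(BJ)/def2-SVP. From B3LYP-D3(BJ)/def2-SVP to ωB97M-V/def2-TZVP this step's reaction energy goes from -23.1 kcal/mol to -26.6 kcal/mol: a shift of -3.5 kcal/mol. Within the class, over 73 counted steps, the median shift is -2.9 kcal/mol and eight of ten fall between -5.4 kcal/mol and -1.5 kcal/mol; among those counted, this step lies inside that span. For a further step of this class, the estimate of the reaction energy at ωB97M-V/def2-TZVP is the value at B3LYP-D3(BJ)/def2-SVP less 2.9 kcal/mol, give or take 2.5 kcal/mol (how far the span above reaches from its median); it is the shift's spread that the margin measures: how near either level comes to the true value is another matter. Worked on this step, -23.1 kcal/mol less 2.9 kcal/mol makes -26.0 kcal/mol; the calculation at ωB97M-V/def2-TZVP has -26.6 kcal/mol, 0.6 kcal/mol away, inside the margin.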